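The isopropyl member is `CC(C)/[CH:9]=[S+:8]/[O-:4].FC(F)(F)[C:7]#[CH:3]>>CC(C)[C@H:9]1[S:8][O:4][C:7](C(F)(F)F)=[CH:3]1`, and the dimethoxymethyl member is `COC(OC)/[CH:9]=[S+:8]/[O-:4].FC(F)(F)[C:7]#[CH:3]>>COC(OC)[C@H:9]1[S:8][O:4][C:7](C(F)(F)F)=[CH:3]1`. The two reactions drawn here belong to one class: read from left to right, each is a 1,3-dipolar cycloaddition of a sulfine (a thiocarbonyl oxide) to an alkyne.

Both reactions share one alkyne, with a hydrogen on C3 and a trifluoromethyl group on C7, and one reacting unit in the sulfine: C9, carrying a hydrogen, is doubly bonded to a positively charged S8, which bears a negatively charged O4. The same two new bonds arise in each member: C9-C3 forms at one end of the sulfine and O4-C7 at the other, so the three atoms of the sulfine unit and the two alkyne carbons close into a ring. C9-S8 drops to a single bond, and C3-C7 drops to a double bond; as drawn, no pair of atoms is parted. The one group that is changed is the substituent on C9. In the isopropyl member it is a carbon with two methyl groups and a hydrogen; in the dimethoxymethyl member it is a carbon with two methoxy groups and a hydrogen. In both it stands directly on a reacting atom, one that takes on a new bond. The products are neutral five-membered rings running C9, S8, O4, C7, C3, with the double bond between C7 and C3, the trifluoromethyl group on C7, and the changed group on C9, now a saturated ring carbon.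

Either member's barrier starts from the separated molecules; the kind of energy and the level stay the same throughout: electronic energy, at B3LYP-D3(BJ)/def2-SVP; two barriers that lie 1.0 kcal/mol or less apart count as too close to call; the energies in both media rest on the geometries optimised in the gas phase. The isopropyl member's barrier stands at 9.2 kcal/mol and the dimethoxymethyl member's at 5.7 kcal/mol in the gas phase, a gap of 3.5 kcal/mol with the dimethoxymethyl member as the lower. In a conductor-like polarizable continuum model of acetonitrile the calculation gives 10.3 kcal/mol for the isopropyl member and 8.3 kcal/mol for the dimethoxymethyl member; between the two lies a gap of 2.0 kcal/mol, the dimethoxymethyl member being the lower. From the gas phase to the conductor-like model of acetonitrile the isopropyl member's barrier moves by +1.1 kcal/mol and the dimethoxymethyl member's by +2.6 kcal/mol: the gap (the dimethoxymethyl member's barrier less the isopropyl member's) goes from -3.5 kcal/mol to -2.0 kcal/mol and so moves by 1.5 kcal/mol. With 562 pairs of 457 reactions of this class counted, the sizes of the moves have these medians: 3.0 kcal/mol for a barrier, 0.4 kcal/mol for a gap; for eight of ten gaps the move is 1.0 kcal/mol or less; 276 of the pairs have a gap that is called in the gas phase: in the conductor-like model of acetonitrile the order is kept in 221 of these, turned round in 1 and too close to call in 54; this pair is one of those counted. Turning to a further pair of the class, the gap in the gas phase stands for the gap in the conductor-like model of acetonitrile, give or take 1.0 kcal/mol in eight cases of ten; a single barrier is another matter: its median move, 3.0 kcal/mol, is at least twice the gap's, 0.4 kcal/mol; none of these numbers says how accurate the continuum model is. Worked on this pair: a move of 1.5 kcal/mol, beyond the 1.0 kcal/mol that eight of ten keep; and the order stands: the lower barrier is the dimethoxymethyl member's in the gas phase and in the conductor-like model of acetonitrile.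

How often such an estimate holds was counted on some computed cases of the class; for further cases it may hold less often.

Oxidised sulfur needs a larger basis than def2-SVP. Outside that comparison, on the same geometries, the more reliable ωB97M-V/def2-TZVP gives gas-phase barriers of 19.2 kcal/mol for the isopropyl member and 16.7 kcal/mol for the dimethoxymethyl member. In acetonitrile, by the same solvent shifts as above, they become 20.3 kcal/mol for the isopropyl member and 19.3 kcal/mol for the dimethoxymethyl member, so there the two barriers are too close to rank.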